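In `CC(C)[C:10]#[N+:6][N-:1][CH:4]=[C:7](C)[CH3:2]>>CC(C)/[CH:10]=[N:6]/[N:1]=[CH:4]\[C:7](C)=[CH2:2]`, H2-C10 has to be made and H2-C2 has to be broken. As drawn, from left to right, this step is a [1,6] shift of hydrogen from a methyl group, cis to the dipole on the far carbon of the vinyl group, to the nitrile carbon of an N-vinyl nitrile imine, giving an azine. This shift is one of two rival steps of this nitrile imine, and this calculation does not show it to beat the other, ring closure to a 4H-pyrazole. The reactant `C[C:7]([CH3:2])=[CH:4][N-:1][N+:6]#[C:10]C(C)C` is the nitrile imine. Its C10 carries an isopropyl group and no hydrogen, and a triple bond joins it to N6, which has the positive formal charge. N6 is joined to N1, which has the negative formal charge. N1 bears the vinyl group through C4, a carbon with one hydrogen, and C4 is double-bonded to C7. C7 carries two methyl groups, and one of them, C2, holds H2 among its three hydrogens. The product `[CH2:2]=[C:7](C)/[CH:4]=[N:1]\[N:6]=[CH:10]\C(C)C` is the azine, and it has no formal charges. In the azine, C10 bears the former H2 and the isopropyl group, and C2 is a methylene end with two hydrogens. C2-C7 rises to a double bond, C7-C4 drops to a single bond, and C4-N1 rises to a double bond. N6-C10 is drawn triple in the reactant and double in the product. Every structure stays as optimised in the gas phase; a solvent model changes the energy alone; one level serves throughout, B3LYP-D3(BJ)/def2-SVP, and the energies are electronic; each barrier stands above the reactant at its lowest located minimum. This step's barrier is 25.5 kcal/mol in the gas phase and 25.0 kcal/mol in a conductor-like polarizable continuum model of toluene; the shift with the change of medium is -0.5 kcal/mol. In the class as counted, 99 steps, the shifts centre on a median of -0.3 kcal/mol, with eight of ten inside -0.5 kcal/mol to -0.1 kcal/mol; this step, itself counted, lies at the lower edge of that span. With a further step of the class in view, its barrier in the gas phase less 0.3 kcal/mol stands for the one in the conductor-like model of toluene; the margin on that is 0.2 kcal/mol, the span's greatest distance from the median; what the margin covers is the shift's spread among the counted steps, not a model's error; the margin of this class is larger than half of its median shift (0.2 kcal/mol against 0.3 kcal/mol): in eight of ten counted steps the barrier shifts the same way, by -0.5 kcal/mol at one end and -0.1 kcal/mol at the other, so the class gives the direction and not the size. Carried out on this step, the rule gives 25.5 kcal/mol less 0.3 kcal/mol, that is 25.2 kcal/mol; the barrier computed in the conductor-like model of toluene is 25.0 kcal/mol, so that 0.2 kcal/mol lies between the two, inside the margin; without the 0.3 kcal/mol of the rule the gap is 0.5 kcal/mol.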